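A: Here is the step as drawn: `C1CC([N+:5](=[CH2:1])[CH-:8]/[CH:6]=[CH:3]\[CH3:4])C1>>C1CC([N:5]([CH3:1])/[CH:8]=[CH:6]\[CH:3]=[CH2:4])C1`. The nitrogen N5 carries a formal plus charge and three groups: a cyclobutyl group, the methylene carbon C1 through a double bond, and C8, which bears a formal minus charge.

B: And what sits next to C8?

A: C8 is joined to C6, C6 is double-bonded to C3 in a cis arrangement, and C3 carries the methyl carbon C4. That methyl group holds H4. The chain between the two carbons that share H4 runs C4, C3, C6, C8, N5, C1.

B: What do you propose to call the step?

A: The step drawn here, read from left to right, is a [1,6] shift of hydrogen from a methyl group, cis to the dipole on the far carbon of the vinyl group, to the methylene end of a vinyl azomethine ylide, giving an N-methyl-1-aminodiene.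

B: What has to change in the drawing?

A: H4-C1 forms and H4-C4 breaks. C4-C3 rises to a double bond, C3-C6 drops to a single bond, C6-C8 rises to a double bond and N5-C1 drops to a single bond.

B: Which carbon receives the hydrogen, and what becomes of each carbon?

A: C1 receives H4 and becomes a methyl carbon on N5. C4 gives up H4 and becomes the methylene end of the diene. On the right both formal charges are gone, and N5 carries the methyl group, the cyclobutyl group and the diene chain through C8.

B: And the ring?

A: The cyclobutyl group is drawn alike on both sides.

B: On what terms do we read the numbers?

A: The level is B3LYP-D3(BJ)/def2-SVP in the gas phase, the energies are given in electronic energy and a barrier is counted from the minimum at the reactant end of the path, unless something else is named. Bond orders are Wiberg bond orders in the IAO basis.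

B: Then take H4-C1 and H4-C4. What do they show at a point on the path?

A: 24% into the stretch of the path in which the bonds change, the electronic energy at B3LYP-D3(BJ)/def2-SVP in the gas phase stands at 2.3 kcal/mol above the minimum at the reactant end of the path; H4-C1 is 1.73 Å long (bond order 0.18), H4-C4 is 1.16 Å long (0.76).

B: Where does the transition state lie?

A: 40% of the stretch of the path in which the bonds change lies before the transition state.

B: How high does it stand?

A: The calculation finds a barrier of 3.2 kcal/mol in electronic energy above the minimum at the reactant end of the path at B3LYP-D3(BJ)/def2-SVP in the gas phase. Beside it stands a barrier of 5.8 kcal/mol in electronic energy above the minimum at the reactant end of the path at ωB97M-V/def2-TZVP//B3LYP-D3(BJ)/def2-SVP in the gas phase.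

B: Is that transition state early or late?

A: Early or late is judged here by the bond orders: on average the two forming and breaking bonds have come 33% of their way at the transition state (early under 40%, late over 60%), which makes it early; the place on the way, in per cent of the stretch, is a second measure. The path has a single stage.

B: And H4 beyond the transition state?

A: 97% into the stretch of the path in which the bonds change, the electronic energy at B3LYP-D3(BJ)/def2-SVP in the gas phase stands at 17.2 kcal/mol below the minimum at the reactant end of the path; H4-C1 is 1.11 Å long (bond order 0.88), H4-C4 is 1.93 Å long (0.06). At 97% of that stretch the path is not yet at its end: the energy there lies 4.8 kcal/mol above the minimum at the product end of the path. The step has a -22.0 kcal/mol reaction energy in electronic energy between the minima at the two ends of the path at B3LYP-D3(BJ)/def2-SVP in the gas phase.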